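The bonds that form and break are read from this step, in which the ruthenium benzylidene alkene complex becomes a ruthenacyclobutane: `[Ru:4]<-1(=[CH:2]c2ccc(F)cc2)(<-[C]2N(C(=C(N2C)C)C)C)([Cl:6])([Cl:5])<-[CH:3](=[CH2:1]1)CN(c1nc(Nc2ccc(C)cc2)nc(n1)C)CC=C>>[Ru:4]1([Cl:5])(<-[C]2N(C)C(C)=C(C)N2C)([C@@H:3]([CH2:1][C@H:2]1c1ccc(F)cc1)CN(CC=C)c1nc(nc(n1)C)Nc1ccc(C)cc1)[Cl:6]`. As drawn, C2-C1 forms; the side-on hold of the alkene gives way to a bond from C3 to Ru4. Behind energies and structures stands OrbMol v2 (a neural network potential); OrbMol v2 approximates ωB97M-V/def2-TZVPD, and a small network taught at this level on like steps corrected geometries and energies alike. At the start Ru4 and C2 share a double bond, and C3 and C1 share the double bond of the held alkene. C2 carries a fluorophenyl group. C1 is the terminal methylene of the alkene. C3 carries an aminomethyl arm, whose nitrogen holds a free allyl group and a triazine ring, and that ring bears a methyl group and a tolylamino group. The ligands on Ru4 at the start include a tetramethyl imidazolylidene carbene and two chloride ligands. In the drawing of the end, Ru4, C2, C1 and C3 form one ring, with single bonds along its edge, while both chlorides and the imidazolylidene stay on the metal. C2 and C3 are drawn there as stereocentres, with the fluorophenyl group on C2 and the aminomethyl arm on C3. What happens here is the closure of a four-membered ring from a ruthenium carbene and a bound alkene. Which spin state does the complex carry? All three points were treated with paired spins, as a singlet. This is a single step of the cycle, from a complex treated as formed. How far along is the new bond at the saddle point? At the transition state C2-C1 is 1.99 Å, in the second minimum 1.57 Å. What becomes of the old double bonds? C3-C1 moves from 1.35 Å in the first minimum to 1.43 Å in the transition state and to 1.59 Å in the second minimum. Ru4-C2 moves from 1.81 Å through 1.86 Å at the saddle point to 1.96 Å. How does C3 settle onto the metal? At the saddle point Ru4-C3 is 2.12 Å, in the second minimum 1.94 Å. Where does C1 go once the ring has formed? At the end C1 is within reach of Ru4, a contact that is not drawn. Ru4-C1 is 2.24 Å at the saddle point and 2.21 Å in the second minimum. How does the frame around the metal change its shape? The angle C2-Ru4-C3 is 107° in the first minimum, 93° at the transition state and 88° in the second minimum. The angle Cl5-Ru4-Cl6 is 158° in the first minimum, 167° at the transition state and 172° in the second minimum. What does the step cost? Gas-phase electronic energy is meant, measured from the starting minimum. The path from the alkene complex passes over a barrier that comes to 5.0 kcal/mol. The barrier is that of one starting conformer. How do the two ends of the step compare? The end minus the start comes to -0.7 kcal/mol, and the two count as level. The electronic energies hold no zero-point energy.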